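At the reactant end of the path, before any bond has started to change, the step can be read from its two structures: `COC(=O)CC[C:5](C)=[O+:1][BH-:7](C)C>>COC(=O)CC[C@@H:5](C)[O:1][B:7](C)C`. As drawn, from left to right, this step is a hydride shift from boron to carbon in the Lewis adduct of a borane and a carbonyl compound.

The adduct on the left carries two formal charges, positive on O1 and negative on B7, and it is neutral overall. O1 is bonded to C5 and to B7, and C5-O1 is drawn as a double bond. Four atoms are bonded to B7: O1, H7 and the carbons of two methyl groups. H7 is the one hydrogen on boron. C5 has three bonded atoms as drawn: O1, the carbon of a methyl group and the carbon of a methylene group. That methylene group opens a chain of two methylene groups, which ends at a methyl ester, so the carbonyl carbon of the ester is the third carbon along the chain from C5. Neither structure contains a ring.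

Read from left to right, the structures call for these changes. One bond forms and one breaks: H7-C5 is the new bond, and B7-H7 is lost. C5-O1 drops to a single bond. B7-O1 is drawn as a single bond in both structures, and the drawing alone assigns it no change. H7 therefore has a different partner on each side of the arrow: B7 on the left, C5 on the right.

On the right stands a neutral molecule with no formal charges. O1 links C5 and B7 through two single bonds. B7 now has three bonded atoms, O1 and the carbons of its two methyl groups. C5 now has four different groups: the former H7, O1, the methyl group and the chain that ends at the ester. The product is drawn with one configuration at this new stereocentre. The methyl group on C5, the two methyl groups on B7, the two methylene groups and the ester group all appear on the right as they were drawn on the left.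

A bond's progress is the share made of its change in Wiberg bond order from end to end of the path; the energies, electronic, in the gas phase, at B3LYP-D3(BJ)/def2-SVP, count from the minimum at the reactant end of the path. The barrier comes to 9.4 kcal/mol, the reaction energy to -43.1 kcal/mol. The saddle point in numbers: H7-C5 1.96 Å (bond order 0.09) and B7-H7 1.25 Å (bond order 0.80). 11%: so far, on the mean, the two forming and breaking bonds have come at the saddle point; over 85 steps of the class, computed alike, the median is 10%, and the middle eight tenths run from 4% to 14%: this step lies inside that span. Cut in two at their median reaction energy, -37.5 kcal/mol, these steps part so: the more downhill half has its saddle points at a median of 12%, the other half at 10%: 2 points apart, the more downhill half the further along, but step by step the tie is weak (a correlation of -0.16 between reaction energy and progress; short of -0.50): in this class the two halves do not part clearly; this step is of the more downhill half. Beside two other classes computed alike, from the most downhill on, each with its median reaction energy and the median of how far the bonds have come at its saddle points: this step's class, 85 steps: -37.5 kcal/mol, 10%; a 1,3-dipolar cycloaddition of a nitrone to an alkene, 397 steps: -20.2 kcal/mol, 39%; a ring opening of an aziridine to an azomethine ylide, 51 steps: -1.2 kcal/mol, 58%. On a next step of this step's class allow for 6 points to either side of the class's median: eight of ten or more of its steps lie within that. At the more reliable ωB97M-V/def2-TZVP the median reaction energy for the ring opening of an aziridine to an azomethine ylide would be about +7 kcal/mol in place of -1.2 kcal/mol, so over half of the steps counted for it are uphill, not downhill.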